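`COC(=O)[CH:3](C(=O)OC)[CH2:9][S@@:6](C)=[O:7]`

Two methyl ester groups and one hydrogen, H3, sit on C3 in the reaction `COC(=O)[CH:3](C(=O)OC)[CH2:9][S@@:6](C)=[O:7]>>COC(=O)[C:3](C(=O)OC)=[CH2:9].C[S:6][OH:7]`. As drawn, from left to right, this step is a sulfoxide syn elimination. The reactant `COC(=O)[CH:3]([CH2:9][S@@:6](C)=[O:7])C(=O)OC` is a malonic diester whose central carbon C3 is bonded to the methylene carbon C9. C9 carries the sulfinyl sulfur S6, which bears a methyl group and the oxygen O7 and is drawn with a defined configuration. The product side holds two separate molecules. One, `[CH2:9]=[C:3](C(=O)OC)C(=O)OC`, is a methylidene malonic diester: both ester groups stand on C3, one end of a carbon-carbon double bond, and the other end, C9, is a methylene end that bears only hydrogens. The other, `C[S:6][OH:7]`, is methanesulfenic acid, in which S6 bears the methyl group and O7 bears the former H3. One bond is new: H3-O7 forms, as H3 passes from C3 to O7. Two bonds are gone: H3-C3 breaks and C9-S6 breaks. C3-C9 rises to a double bond. The sulfur-oxygen bond is drawn double in the reactant and single in the product. Electronic energies in the gas phase are used throughout; a reaction energy is the difference between the separate, relaxed molecules of the two sides; both levels are run on one set of geometries, from B3LYP-D3(BJ)/def2-SVP. For this step the calculation gives a reaction energy of 17.0 kcal/mol at M06-2X/def2-TZVP and of 18.8 kcal/mol at ωB97M-V/def2-TZVP: the reaction energy shifts by +1.8 kcal/mol. Among the 121 steps counted for this class, the shift has its median at +1.9 kcal/mol; +1.5 kcal/mol to +2.4 kcal/mol holds eight of ten; among those counted, this step lies inside that span. On a further step of the class, the reaction energy at ωB97M-V/def2-TZVP is estimated as the one at M06-2X/def2-TZVP plus 1.9 kcal/mol, give or take 0.5 kcal/mol, as far as that span reaches from the median; that margin is on the change of level alone. For this step the rule yields 17.0 kcal/mol plus 1.9 kcal/mol, that is 18.9 kcal/mol, where ωB97M-V/def2-TZVP gives 18.8 kcal/mol, 0.1 kcal/mol away, inside the margin; without the median shift the two values lie 1.8 kcal/mol apart.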